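`C=[C:7]([O:4]C)/[CH:8]=[CH:5]\C#N`

Look at what sits on the reacting atoms. C7 carries the methoxy group through O4 and also a methylene end, its neighbour C8 bears one hydrogen, and C5 bears a hydrogen and the cyano group. Here is the reaction as drawn: `C=[C:7]([O:4]C)/[CH:8]=[CH:5]\C#N>>C=[C:7]=[CH:8][CH:5](C#N)[O:4]C`. What can you read off the two sides? O4 moves from C7 to C5. C5-O4 forms and C7-O4 breaks, while C8-C5 drops to a single bond and C7-C8 rises to a double bond, so the methylene end, C7 and C8 make up an allene. At the transition state the reacting atoms O4, C7, C8 and C5 form a ring of four atoms.

What would a forecaster expect from these structures alone? The forecaster reasoned that a ring of four atoms would be electronically awkward for a purely pericyclic passage. It thought that the methoxy oxygen could carry negative charge as it detaches. It reasoned, mistakenly, that the cyano group should make C5 a good acceptor for the incoming oxygen; a cyano group makes the far carbon of the double bond, here C8, the electrophilic one. The forecaster concluded that the break at C7-O4 should run ahead of the new bond at C5-O4. From the same premises, the forecaster judged that this push-pull substitution should lower the barrier somewhat. It argued that the lost enol-ether conjugation and the cumulated allene should leave the product less stable than the reactant, so the transition state should stand late on the product side. It expected a single continuous path with one saddle point and no intermediate, since the detaching methoxide would have nowhere to settle.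

Now to the calculation. Barriers are counted from the minimum at the reactant end of the path; unless something else is named they are given in electronic energy, in the gas phase, at B3LYP-D3(BJ)/def2-SVP. By bond order is meant the Wiberg bond order in the IAO basis, by charge the IAO charge. Keep your eye on O4 and its two carbons, C5 and C7. At 4% of the stretch of the path in which the bonds change the electronic energy at B3LYP-D3(BJ)/def2-SVP in the gas phase is 37.8 kcal/mol above the minimum at the reactant end of the path, with C5-O4 at 2.36 Å (bond order 0.02), C7-O4 at 1.49 Å (0.96).

Where does the transition state lie? The transition state comes at 53% of the stretch of the path in which the bonds change. The blind forecast that the transition state would be late does not hold: judged by how far the bond changes have come, the transition state is central. How high is it? The climb comes out as a barrier in electronic energy above the minimum at the reactant end of the path at B3LYP-D3(BJ)/def2-SVP in the gas phase that comes to 83.9 kcal/mol. Beside it stands a barrier in electronic energy above the minimum at the reactant end of the path at ωB97M-V/def2-TZVP//B3LYP-D3(BJ)/def2-SVP in the gas phase that comes to 86.1 kcal/mol. On the height, the blind forecast of 38.0 kcal/mol for the barrier in electronic energy above the minimum at the reactant end of the path at B3LYP-D3(BJ)/def2-SVP in the gas phase lies 45.9 kcal/mol under the calculated value.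

How do the two carbon-oxygen bonds go, together or one after the other? C7-O4 is half changed at 43% of the stretch of the path in which the bonds change, and C5-O4 is half changed at 58% of that stretch. As for the sequence, the blind forecast that C7-O4 would change before C5-O4 along the path has the numbers leaning in its favour: they put C7-O4 ahead, though not by enough on every measure for a firm call. Concerning the shape of the path, the forecast that the path would run in one stage holds: the path has a single stage.

Turn again to O4 and its two carbons. At 99% of the stretch of the path in which the bonds change the electronic energy at B3LYP-D3(BJ)/def2-SVP in the gas phase is 49.5 kcal/mol above the minimum at the reactant end of the path, with C5-O4 at 1.50 Å (bond order 0.90), C7-O4 at 2.35 Å (0.03). The point at 99% of that stretch is not the path's end: its energy stands 21.7 kcal/mol above the minimum at the product end of the path. The calculation gives a 27.8 kcal/mol reaction energy in electronic energy between the minima at the two ends of the path at B3LYP-D3(BJ)/def2-SVP in the gas phase.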